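To the forecaster, the first thought on seeing `C[c:2]1[n:9][cH:7][n:6][n:8]1O` beside `C[C:2]1=[N:9][CH:7]1/[N:6]=[N:8]/O` was that a delocalised five-membered ring would have to be given up for a three-membered one. As drawn, the reactant is a ring of five atoms, C2, N9, C7, N6 and N8, with a methyl group on C2 and a hydroxyl group on N8. In the product C2, N9 and C7 make up a ring of three atoms, and N6 and N8 stand outside it as a chain that carries the hydroxyl group. C2-C7 forms and N8-C2 breaks. In the drawn product a double bond joins N8 and N6, and another joins C2 and N9.

The forecaster reasoned that the two substituents would help only a little. It thought that the hydroxyl group should weaken the bond from N8 to C2, since the oxygen lone pair would stabilise the nitrogen-nitrogen unit that departs. The methyl group was expected to steady C2 somewhat while that carbon lets go of N8. The forecaster judged that neither group could make up for the loss of the delocalised ring and for the cost of the small unsaturated ring. The product should then lie high above the reactant, and the forecaster inferred that the transition state would look like the product. The breaking bond was expected to be largely gone there, and the new bond should have come some way toward its final length. The forecaster concluded that the barrier would be of the size it associated with thermal contractions of such rings.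

The geometry comes before the energy. The reacting atoms form a ring of four atoms at the saddle point, which has a single imaginary frequency of 666i cm-1. For the new bond the optimised structure has C2-C7 at 1.91 Å at the transition state, to be set beside C2-C7 at 1.45 Å at the product end of the path. The blind forecast of 1.95 Å for C2-C7 at the transition state is 0.04 Å longer than the calculated value and counts as a hit. The bond that opens the ring starts as N8-C2 at 1.35 Å at the reactant end of the path, and the saddle point shows N8-C2 at 2.29 Å at the transition state. On this second distance, the forecast of 2.10 Å for N8-C2 is 0.19 Å shorter than the calculated value.

Lengths alone do not tell how much bonding is left, and bond orders are the next thing to ask about. A word on terms: by bond order is meant the Wiberg bond order in the IAO basis, by charge the IAO charge, at B3LYP-D3(BJ)/def2-SVP. The calculation finds C2-C7 with a bond order of 0.45 at the transition state and N8-C2 with a bond order of 0.25. Counted as progress, C2-C7 has covered 46% of the way to its product bond order, while N8-C2 has covered 81% of the way to its product bond order. As for the sequence, along the path C2-C7 lags behind N8-C2, and the path has a single stage. The remaining ring bonds are described by N8-N6 with a bond order of 1.52 at the transition state, C2-N9 with a bond order of 1.92 and C7-N9 with a bond order of 0.93. The motion across the saddle point can be divided between the two bonds: C2-C7 makes up 97% of the stretching of the two forming and breaking bonds in the imaginary mode. Over both bonds, the two forming and breaking bonds have made 64% of their change in bond order on average at the transition state. Regarding the place of the saddle point on the path, the blind forecast that the transition state would be late holds: this is a late transition state.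

What remains is the height of the climb. For the energies, what follows is electronic energy at ωB97M-V/def2-TZVP on geometries from B3LYP-D3(BJ)/def2-SVP in the gas phase wherever nothing else is named, with each barrier counted from the minimum at the reactant end of the path. Between the two minima the computed path has a reaction energy in electronic energy between the minima at the two ends of the path at ωB97M-V/def2-TZVP//B3LYP-D3(BJ)/def2-SVP in the gas phase that comes to 47.8 kcal/mol. The ring contraction faces a 97.3 kcal/mol barrier in electronic energy above the minimum at the reactant end of the path at ωB97M-V/def2-TZVP//B3LYP-D3(BJ)/def2-SVP in the gas phase. The blind forecast of 55.0 kcal/mol for the barrier in electronic energy above the minimum at the reactant end of the path at ωB97M-V/def2-TZVP//B3LYP-D3(BJ)/def2-SVP in the gas phase lies 42.3 kcal/mol under the calculated value.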